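Start with the groups around the reacting atoms in `C1CC1[C:7]#[CH:5].C[S:3][OH:4]>>C[S@@:3]([C:7](C1CC1)=[CH2:5])=[O:4]`. The step drawn here, read from left to right, is a syn addition of a sulfenic acid to an alkyne over five centres, giving the vinyl sulfoxide. The alkyne `[CH:5]#[C:7]C1CC1` carries a cyclopropyl ring on its inner carbon C7 and a single hydrogen on its terminal carbon C5. The sulfenic acid `C[S:3][OH:4]` carries a methyl group on sulfur S3, which is bonded to O4, and O4 holds the hydrogen H4. Two bonds form and one breaks. The O4-H4 bond breaks, H4 passes to C5 in the new bond C5-H4, and S3 joins C7 in the new bond C7-S3. C5-C7, a triple bond in the alkyne, is drawn double in the product. In `[CH2:5]=[C:7](C1CC1)[S@:3](C)=[O:4]`, C5 is a methylene end, C7 bears the sulfur, and S3 bears a double bond to O4. Geometries from B3LYP-D3(BJ)/def2-SVP; on them electronic energies in the gas phase, barriers from the separated molecules. At B3LYP-D3(BJ)/def2-SVP this step's barrier is 6.8 kcal/mol, at ωB97M-V/def2-TZVP 12.7 kcal/mol: a move by +5.9 kcal/mol. Of its class 338 steps are computed alike: for them that move has a median of +6.1 kcal/mol, and eight of ten lie between +5.4 kcal/mol and +6.8 kcal/mol: this step lies inside that span. On a next step computed alike the B3LYP-D3(BJ)/def2-SVP barrier and the class's median together estimate the barrier that ωB97M-V/def2-TZVP would give, allowance 0.7 kcal/mol: in eight of ten cases or more a counted step stayed within the allowance. Left as they are, this step's two barriers are 5.9 kcal/mol apart; with the median added the sum reads 12.9 kcal/mol and misses by 0.2 kcal/mol: within the allowance. This step is itself among the 338 steps counted.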